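What the two paths share: the same two molecules, `Br[C:9]#[N+:3][O-:4]` and `COC(=O)[CH:1]=[C:7](C)C`, and the same outcome in outline. The chain of C9, N3 and O4 adds across the double bond between C1 and C7, and a five-membered ring closes. Bromine stays on C9. C1 carries one hydrogen and the methoxycarbonyl group, and C7 carries two methyl groups. C1-C7 drops to a single bond in either product. C9-N3 is drawn triple in the starting molecule and double in both rings.

The fork lies in how the two ends of the chain pair up with the two alkene carbons. On the methoxycarbonyl-bearing carbon at oxygen path, C9-C7 forms and O4-C1 forms: `Br[C:9]#[N+:3][O-:4].COC(=O)[CH:1]=[C:7](C)C>>COC(=O)[C@@H:1]1[O:4][N:3]=[C:9](Br)[C:7]1(C)C`. The ring is `COC(=O)[C@@H:1]1[O:4][N:3]=[C:9](Br)[C:7]1(C)C`, with O4 on the ester-bearing carbon and C9 on the dimethyl carbon.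

On the methoxycarbonyl-bearing carbon at carbon path the pairing is crossed, and C9-C1 forms and O4-C7 forms: `Br[C:9]#[N+:3][O-:4].COC(=O)[CH:1]=[C:7](C)C>>COC(=O)[C@@H:1]1[C:9](Br)=[N:3][O:4][C:7]1(C)C`. The ring is `COC(=O)[C@@H:1]1[C:9](Br)=[N:3][O:4][C:7]1(C)C`, with O4 now on the dimethyl carbon and C9 on the ester-bearing carbon.

Same atoms, two different rings. Three things to pin down. How long are the two new bonds at each saddle point? How high does each barrier stand above the common zero? And what differs between the two transition states?

Geometry comes next. At both transition states the reacting atoms form a ring of five atoms, and the ester carbonyl group is s-cis to the reacting C1-C7 double bond. The path with oxygen on the ester-bearing carbon has 2.22 Å for C9-C7 and 2.37 Å for O4-C1 at the transition state of the methoxycarbonyl-bearing carbon at oxygen path. Its crossed partner has 2.29 Å for C9-C1 and 2.33 Å for O4-C7 at the transition state of the methoxycarbonyl-bearing carbon at carbon path.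

Now the heights. Convention for these notes: energies are given in electronic energy at ωB97M-V/def2-TZVP//B3LYP-D3(BJ)/def2-SVP in the gas phase and a barrier is counted from the separated molecules, unless something else is named. From the methoxycarbonyl-bearing carbon at carbon path to the methoxycarbonyl-bearing carbon at oxygen path the barrier in electronic energy above the separated molecules at ωB97M-V/def2-TZVP//B3LYP-D3(BJ)/def2-SVP in the gas phase goes up by 3.0 kcal/mol, from 9.4 kcal/mol to 12.4 kcal/mol. The methoxycarbonyl-bearing carbon at carbon path is favoured over the methoxycarbonyl-bearing carbon at oxygen path, of the paths computed.

On to what separates the two saddle points, one question at a time. Where on the path do they sit? In the calculation, the transition state is early in both paths. The charges are IAO charges and the bond orders are of Wiberg's kind, in the IAO basis, at B3LYP-D3(BJ)/def2-SVP.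

Take the ends of the chain. At the oxygen end, the charge on O4 at the transition state of the methoxycarbonyl-bearing carbon at carbon path, -0.31 e, is more negative than that at the transition state of the methoxycarbonyl-bearing carbon at oxygen path, -0.28 e. At the carbon end, the charge on C9 at the transition state of the methoxycarbonyl-bearing carbon at carbon path, -0.12 e, and that at the transition state of the methoxycarbonyl-bearing carbon at oxygen path, -0.13 e, are about the same.

Then the two atoms of the old double bond. On the ester-bearing carbon the two saddle points show a charge of -0.23 e on C1 at the transition state of the methoxycarbonyl-bearing carbon at carbon path and a charge of -0.18 e on C1 at the transition state of the methoxycarbonyl-bearing carbon at oxygen path. On the dimethyl carbon they show a charge of 0.12 e on C7 at the transition state of the methoxycarbonyl-bearing carbon at carbon path and a charge of 0.06 e on C7 at the transition state of the methoxycarbonyl-bearing carbon at oxygen path.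

Now the two rings as products: the reaction energy in electronic energy between the separate, relaxed molecules of the two sides at ωB97M-V/def2-TZVP//B3LYP-D3(BJ)/def2-SVP in the gas phase on the methoxycarbonyl-bearing carbon at carbon path, -56.5 kcal/mol, is lower than that on the methoxycarbonyl-bearing carbon at oxygen path, -52.8 kcal/mol.

One last line for later reference, on the same pair of paths: the barrier in electronic energy above the separated molecules at B3LYP-D3(BJ)/def2-SVP in the gas phase on the methoxycarbonyl-bearing carbon at carbon path, 4.6 kcal/mol, is lower than that on the methoxycarbonyl-bearing carbon at oxygen path, 7.0 kcal/mol.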